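Bonds to be made and broken go by the atom labels of the drawing: `[BH3-:8][NH3+:1].C[C:5](C1CCC1)=[O:3]>>[BH2:8][NH2:1].C[C@H:5](C1CCC1)[OH:3]`. The step drawn here, read from left to right, is a transfer of two hydrogens from an amine borane to a carbonyl group.

The amine borane `[BH3-:8][NH3+:1]` is a boron atom, B8, tied by one single bond to a nitrogen atom, N1. B8 carries a formal minus charge and three hydrogens, among them H8. N1 carries a formal plus charge and three hydrogens, among them H1. The other four hydrogens on these two atoms keep their places throughout the step. The ketone `C[C:5](C1CCC1)=[O:3]` has its carbonyl carbon C5 double-bonded to O3. Besides that oxygen, C5 holds a methyl group and a cyclobutyl group, whose ring has four carbons. These two groups take no part in the bond changes, and O3 has no hydrogen yet.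

Two bonds break: B8-H8 and H1-N1. Two bonds form: H8-C5 and H1-O3. The hydrogen on boron goes to the carbonyl carbon, and the hydrogen on nitrogen goes to the carbonyl oxygen. The two hydrogens land on the two ends of the carbonyl group, and they come from neighbouring atoms of the amine borane. C5-O3 drops to a single bond.

Two molecules come out. In `[BH2:8][NH2:1]`, B8 and N1 each bear two hydrogens and neither carries a formal charge. In `C[C@H:5](C1CCC1)[OH:3]`, a secondary alcohol, O3 bears the former H1 as a hydroxyl group, and C5 bears the former H8 beside its methyl group, its cyclobutyl group and O3. C5 is now a stereocentre, drawn with one fixed configuration.

Electronic energies in the gas phase, barriers from the complex of the two partners; both levels on geometries from B3LYP-D3(BJ)/def2-SVP. From the separated molecules this step's barrier at B3LYP-D3(BJ)/def2-SVP reads -0.1 kcal/mol: the minus sign means that the saddle point lies below them; they first bind to a complex 13.0 kcal/mol below them, and from that complex the barriers here are counted. Keep basis-set superposition in mind: with a double-zeta basis, partners that sit close use each other's basis functions, so the complex and the saddle point both come out a few kcal/mol too low relative to the separated molecules. From B3LYP-D3(BJ)/def2-SVP to ωB97M-V/def2-TZVP this step's barrier goes from 12.9 kcal/mol to 17.0 kcal/mol: by +4.1 kcal/mol. Eight of ten of the 155 steps of its class computed alike show a move between +2.4 kcal/mol and +4.3 kcal/mol, with a median of +3.4 kcal/mol: this step lies inside that span. In eight of ten or more of these steps the class's median, added to the barrier at B3LYP-D3(BJ)/def2-SVP, gave the barrier at ωB97M-V/def2-TZVP to within 1.0 kcal/mol: on a next step of the class computed alike allow for that much. This step's own sum, 16.3 kcal/mol, misses its barrier at ωB97M-V/def2-TZVP by 0.7 kcal/mol: within the allowance; without the median added the miss is 4.1 kcal/mol; this step is one of the 155 steps counted.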